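We start with the groups around the reacting atoms in `C=C/[CH:6]=[N+:3](/C)[O-:5].C[C:8](CO)=[CH2:2]>>C=C[C@H:6]1[N:3](C)[O:5][CH2:2][C@:8]1(C)CO`. On the left, C6 carries a vinyl group and a hydrogen, and it is double-bonded to N3. That nitrogen is formally positive and carries a methyl group and the formally negative O5. On the right, C2 is a plain methylene end, while C8 holds a methyl group and a hydroxymethyl group. Two new bonds form, C6-C8 and O5-C2. C6-N3 drops to a single bond, and so does C8-C2. The product is a ring of five atoms: C6, N3, O5, C2 and C8.

As drawn, from left to right, this step is a 1,3-dipolar cycloaddition of a nitrone to an alkene.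

From these structures the forecaster reasoned that a bond to the fully substituted C8 should cost energy. It reasoned that the two partners must give up translational and rotational freedom, and that the vinyl group would lose its conjugation on the way up. The forecaster reasoned that two pi bonds would become two sigma bonds, and that a five-membered ring would close. It expected the step to run strongly downhill, and it thought the new quaternary centre and the lost conjugation would temper that slightly.

Before we put up a number, we fix the convention: energies are given in electronic energy at ωB97M-V/def2-TZVP//B3LYP-D3(BJ)/def2-SVP in the gas phase and a barrier is counted from the separated molecules, unless something else is named. For the exo saddle point, the calculation gives a barrier of 18.9 kcal/mol at ωB97M-V/def2-TZVP//B3LYP-D3(BJ)/def2-SVP in the gas phase, in electronic energy, above the separated molecules. On that barrier: the blind forecast of 17.0 kcal/mol for the barrier in electronic energy above the separated molecules at ωB97M-V/def2-TZVP//B3LYP-D3(BJ)/def2-SVP in the gas phase proved 1.9 kcal/mol too low, which counts as a hit.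

Now we walk away from the bare electronic energy, one kind at a time. The first entry on the board is a barrier of 20.3 kcal/mol at ωB97M-V/def2-TZVP//B3LYP-D3(BJ)/def2-SVP in the gas phase, in electronic energy with zero-point energy, above the separated molecules. Beside it we write a barrier of 19.6 kcal/mol at ωB97M-V/def2-TZVP//B3LYP-D3(BJ)/def2-SVP in the gas phase, in enthalpy, above the separated molecules. The next entry is a barrier of 33.9 kcal/mol at ωB97M-V/def2-TZVP//B3LYP-D3(BJ)/def2-SVP in the gas phase, in free energy (harmonic, 1 atm), above the separated molecules.

The treatment of low modes after Grimme gives each vibration an entropy between that of a harmonic oscillator and that of a free rotor, closer to the rotor the softer the vibration, while zero-point energy and enthalpy stay harmonic. With that treatment we have a barrier of 34.3 kcal/mol at ωB97M-V/def2-TZVP//B3LYP-D3(BJ)/def2-SVP in the gas phase, in free energy (low modes after Grimme, 1 atm), above the separated molecules. The standard state comes next, with a barrier of 32.0 kcal/mol at ωB97M-V/def2-TZVP//B3LYP-D3(BJ)/def2-SVP in the gas phase, in free energy (harmonic, 1 M), above the separated molecules. The low-mode treatment at that same standard state gives a barrier of 32.4 kcal/mol at ωB97M-V/def2-TZVP//B3LYP-D3(BJ)/def2-SVP in the gas phase, in free energy (low modes after Grimme, 1 M), above the separated molecules.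

Now we keep the geometries and change the level. The barrier in electronic energy above the separated molecules in the gas phase, always with the saddle point and the minima on both sides as optimised at B3LYP-D3(BJ)/def2-SVP, comes to 14.2 kcal/mol at B3LYP-D3(BJ)/def2-SVP, 24.8 kcal/mol at B3LYP/6-31G(d), 14.1 kcal/mol at B3LYP-D3(BJ)/6-31G(d), 20.4 kcal/mol at B3LYP-D3(BJ)/def2-TZVP and 18.9 kcal/mol at ωB97M-V/def2-TZVP. We write each shift beside its value, starting from the level of the geometries. In electronic energy in the gas phase, the change from B3LYP-D3(BJ)/def2-SVP to B3LYP/6-31G(d)//B3LYP-D3(BJ)/def2-SVP raises the barrier, counted from the separated molecules, by 10.6 kcal/mol. Next, in electronic energy in the gas phase, the change from B3LYP-D3(BJ)/def2-SVP to B3LYP-D3(BJ)/6-31G(d)//B3LYP-D3(BJ)/def2-SVP moves the barrier, counted from the separated molecules, by 0.1 kcal/mol: the two values count as about the same. And in electronic energy in the gas phase, the change from B3LYP-D3(BJ)/def2-SVP to B3LYP-D3(BJ)/def2-TZVP//B3LYP-D3(BJ)/def2-SVP raises the barrier, counted from the separated molecules, by 6.2 kcal/mol.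

That leaves the place where the step leads. The step ends with a reaction energy of -26.9 kcal/mol at ωB97M-V/def2-TZVP//B3LYP-D3(BJ)/def2-SVP in the gas phase, in electronic energy, between the separate, relaxed molecules of the two sides. The blind forecast of -28.0 kcal/mol for the reaction energy in electronic energy between the separate, relaxed molecules of the two sides at ωB97M-V/def2-TZVP//B3LYP-D3(BJ)/def2-SVP in the gas phase proved 1.1 kcal/mol too low, which counts as a hit. The path shows a reaction energy of -19.8 kcal/mol at ωB97M-V/def2-TZVP//B3LYP-D3(BJ)/def2-SVP in the gas phase, in electronic energy, between the minima at the two ends of the path. It also shows a reaction energy of -11.0 kcal/mol at B3LYP-D3(BJ)/def2-SVP in the gas phase, in electronic energy, between the minima at the two ends of the path.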